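`Cl[C:8]1=[CH:9][CH:6]=[CH:4]C1.N#C[CH:3]=[CH2:5]>>N#C[C@@H:3]1[C@@:8]2(Cl)C[C@H:4]([CH:6]=[CH:9]2)[CH2:5]1`

`CO[C:8]1=[CH:9][CH:6]=[CH:4]C1.N#C[CH:3]=[CH2:5]>>CO[C@@:8]12C[C@@H:4]([CH:6]=[CH:9]1)[CH2:5][C@H:3]2C#N`

Read from left to right, both reactions drawn here are of one class: each is a Diels-Alder reaction.

One group changes between the two structures: the chloro member carries a chlorine atom on C8, and the methoxy member carries a methoxy group on that same carbon, bound through its oxygen. The rest of the drawing is shared. Each diene is a cyclopentadiene, a five-membered ring of C8, C9, C6, C4 and one unlabelled methylene carbon, with double bonds at C8-C9 and C6-C4 and a single bond at C9-C6. The partner in both members is acrylonitrile, with a cyano group on C3 and a bare methylene end at C5. Two bonds form, C8-C3 and C4-C5, and none breaks. C8-C9, C6-C4 and C3-C5 each drop to a single bond, and C9-C6 rises to a double bond. The changed group sits directly on a reacting atom: C8 is one end of the diene and gains the new bond to C3. Each product is bicyclic, with a six-membered ring of C8, C3, C5, C4, C6 and C9, bridged between C8 and C4 by the methylene carbon of the diene. In the products, C8 is a bridgehead holding the chlorine atom or the methoxy group, and its neighbour C3 holds the cyano group.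

Electronic energy and the level B3LYP-D3(BJ)/def2-SVP apply to every barrier here; a barrier means, for both members, the height above the separated molecules; both media use one set of geometries, optimised in the gas phase; at 1.0 kcal/mol or less a gap counts as too close to call.

The chloro member comes to a barrier of 8.7 kcal/mol in the gas phase, the methoxy member to one of 5.8 kcal/mol; the gap is 2.9 kcal/mol, and the lower barrier is the methoxy member's.

In a conductor-like polarizable continuum model of toluene the barrier is 8.5 kcal/mol for the chloro member and 5.8 kcal/mol for the methoxy member; the gap is 2.7 kcal/mol, and the lower barrier is the methoxy member's.

Set against the gas phase, the conductor-like model of toluene moves the chloro member's barrier by -0.2 kcal/mol and the methoxy member's by 0.0 kcal/mol; the methoxy member's barrier less the chloro member's makes a gap of -2.9 kcal/mol before the change and of -2.7 kcal/mol after, a move of 0.2 kcal/mol.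

Across 3,493 counted pairs of 3,736 reactions in this class, a gap moves by 0.2 kcal/mol in the median where a barrier moves by 0.4 kcal/mol (sizes alone), and by 0.5 kcal/mol or less in eight pairs of ten; of the 2,041 pairs whose gap is called in the gas phase, the order in the conductor-like model of toluene is the same in 1,891, the reverse in none and too close to call in 150; this pair is among those counted.

Should a further pair of this class come up, what the gap is in the gas phase serves as the estimate in the conductor-like model of toluene, and eight of ten stay within 0.5 kcal/mol of that; against a gap's 0.2 kcal/mol, a barrier's own median move is 0.4 kcal/mol: twice as much or more; these numbers leave aside how near the continuum model comes to the truth.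

This pair's gap moves by 0.2 kcal/mol, within the allowance of 0.5 kcal/mol; the pair's order holds: the methoxy member has the lower barrier in the gas phase and in the conductor-like model of toluene.

How often such an estimate holds was counted on some computed cases of the class; for further cases it may hold less often.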